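Faced with `C=CC[N+:5](=[CH2:7])[O-:4].O=[N+]([O-])/[CH:9]=[CH:8]/C(F)(F)F>>C=CC[N:5]1[CH2:7][C@H:9]([N+](=O)[O-])[C@@H:8](C(F)(F)F)[O:4]1`, the forecaster judged the alkene to be strongly electron-poor. As drawn, from left to right, this step is a 1,3-dipolar cycloaddition of a nitrone to an alkene. Partner A is `C=CC[N+:5](=[CH2:7])[O-:4]`, which bears O4, N5 and C7, and partner B is `O=[N+]([O-])/[CH:9]=[CH:8]/C(F)(F)F`, which bears C8 and C9. Let us read the drawing on the board before anything else. N5 carries a formal plus charge, the allyl group and O4, and it is double-bonded to the methylene end, C7. O4 carries the formal minus charge. On the other partner the nitro group stands on C9 and the trifluoromethyl group on C8. We draw in the new bonds: C7-C9 forms and O4-C8 forms, so a ring of five atoms closes, with O4, N5, C7, C9 and C8 in it. C7-N5 drops to a single bond and C9-C8 drops to a single bond.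

Now we go back to the forecaster's line of thought. The forecaster reasoned that the nitrone was a fairly electron-rich dipole. It reasoned that donation should run from the filled orbital of the nitrone into the empty orbital of the alkene. The forecaster argued that C8 was the most electrophilic site on the alkene. That would bring O4 onto C8 tightly, and the short bond of the pair should be O4-C8. The forecaster expected C7-C9 to stay long, because C9 should develop negative character that the nitro group would stabilise. The forecaster concluded that the electronic demand was well matched, and it expected a low barrier. With one bond only begun, the transition state should sit early on the path, with the partners still loosely associated.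

We turn to the calculation and start with the shape of the path. The path runs in one stage. At the saddle point the optimised structure has C7-C9 at 2.25 Å at the transition state. The forecast of 2.45 Å for C7-C9 was 0.20 Å too long. For the carbon-oxygen bond we write down O4-C8 at 1.92 Å. The forecast of 1.98 Å for O4-C8 was 0.06 Å too long, which counts as a hit. For scale we mark the finished ring beside them, with C7-C9 at 1.55 Å at the product end of the path and O4-C8 at 1.43 Å.

Next we sketch the frontier levels of the two partners. The gap from the HOMO of partner A to the LUMO of partner B at B3LYP-D3(BJ)/def2-SVP, 2.8 eV, is smaller than the gap from the HOMO of partner B to the LUMO of partner A at B3LYP-D3(BJ)/def2-SVP, 8.0 eV.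

Now we need energies, and the convention comes first: the level is ωB97M-V/def2-TZVP//B3LYP-D3(BJ)/def2-SVP in the gas phase, the energies are given in electronic energy and a barrier is counted from the separated molecules, unless something else is named. This step's numbers are for its exo transition state. Bending each partner into its saddle-point shape has a price, and the electronic distortion energy of partner A at B3LYP-D3(BJ)/def2-SVP in the gas phase, 11.9 kcal/mol, is smaller than that of partner B, 13.7 kcal/mol. Set against that price is an electronic interaction energy of -30.2 kcal/mol between the two distorted partners at the transition state at B3LYP-D3(BJ)/def2-SVP in the gas phase. Over the whole step the calculation gives a reaction energy of -39.1 kcal/mol in electronic energy between the separate, relaxed molecules of the two sides at ωB97M-V/def2-TZVP//B3LYP-D3(BJ)/def2-SVP in the gas phase. How high is the pass? The first figure we write up is a barrier that comes to 8.5 kcal/mol in electronic energy above the complex of the two partners at ωB97M-V/def2-TZVP//B3LYP-D3(BJ)/def2-SVP in the gas phase. The second figure is a barrier that comes to 1.2 kcal/mol in electronic energy above the separated molecules at ωB97M-V/def2-TZVP//B3LYP-D3(BJ)/def2-SVP in the gas phase. The blind forecast of 8.0 kcal/mol for the barrier in electronic energy above the separated molecules at ωB97M-V/def2-TZVP//B3LYP-D3(BJ)/def2-SVP in the gas phase was 6.8 kcal/mol too high.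

One more convention serves the last question on the board: the bond orders are of Wiberg's kind, in the IAO basis and the charges are IAO charges, at B3LYP-D3(BJ)/def2-SVP. The bond order of C7-C9 at the transition state, 0.34, is smaller than that of O4-C8, 0.45. On the bonds that the partners bring with them, we read a C7-N5 bond order of 1.44 at the transition state, a C9-C8 bond order of 1.39 and an N5-O4 bond order of 1.18. Charge has moved across as well: partner A has given up 0.17 e of charge at the transition state, and partner B has taken up 0.17 e of charge at the transition state. Now we set each new bond beside its value in the product. C7-C9 has covered 33% of the way to its product bond order at the transition state, and O4-C8 has covered 43% of the way to its product bond order. On average the two forming bonds stand at 38% of their change in bond order. The blind forecast that the transition state would be early holds: the saddle point is early.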